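`Br[C:5]([CH:3]=[CH2:1])=[CH2:9].c1ccc(CC[CH:4]=[O:7])cc1`

Both reactions start from the same diene, `Br[C:5]([CH:3]=[CH2:1])=[CH2:9]`, and from an aldehyde whose carbonyl carbon is C4 and whose oxygen is O7. In both, C1 closes onto C4 and C9 closes onto O7, and the two new bonds, C1-C4 and C9-O7, complete a six-membered ring that keeps the bromine on C5. The benzyl member is drawn as `Br[C:5]([CH:3]=[CH2:1])=[CH2:9].c1ccc(CC[CH:4]=[O:7])cc1>>Br[C:5]1=[CH:3][CH2:1][C@@H:4](CCc2ccccc2)[O:7][CH2:9]1`, the ethoxy member as `Br[C:5]([CH:3]=[CH2:1])=[CH2:9].CCOC[CH:4]=[O:7]>>CCOC[C@@H:4]1[CH2:1][CH:3]=[C:5](Br)[CH2:9][O:7]1`.

The aldehydes differ in one group. In each, C4 carries a methylene; that methylene bears a benzyl group in the benzyl member and an ethoxy group in the ethoxy member. The varied group stands on the atom next to C4, and C4 is an atom that takes on a new bond. The diene itself is the same in both, and the discussion here keeps to what this one group is seen to change. What does the change do to the barrier? Does the bond at C4 respond, and does the bond at O7, at the other end of the aldehyde?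

Energies enter at this point, and unless something else is named, barriers are counted from the separated molecules and given in electronic energy, in the gas phase, at ωB97M-V/def2-TZVP//B3LYP-D3(BJ)/def2-SVP. Between the two aldehydes, going from the benzyl member to the ethoxy member lowers the barrier in electronic energy above the separated molecules at ωB97M-V/def2-TZVP//B3LYP-D3(BJ)/def2-SVP in the gas phase by 3.7 kcal/mol, from 28.2 kcal/mol to 24.5 kcal/mol.

What do the two saddle points look like? In each member the reacting atoms form a ring of six atoms, endo in shape. The charges are IAO charges and the bond orders are of Wiberg's kind, in the IAO basis, at B3LYP-D3(BJ)/def2-SVP. The transition state is central in both members.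

How long is C1-C4, the bond formed at the atom next to the changed group, in each structure? C1-C4 at the transition state of the benzyl member, 2.08 Å, is longer than that bond at the transition state of the ethoxy member, 2.03 Å. The other forming bond is C9-O7, at the oxygen of the aldehyde, and the same question goes to it. C9-O7 at the transition state of the ethoxy member, 2.02 Å, is longer than that bond at the transition state of the benzyl member, 1.97 Å.

The charges come next, on the four atoms that these two bonds join. The two members are about the same in the charge on C1, the charge on C9, the charge on C4 and the charge on O7, all at the transition state.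

Each step closes on a ring, `Br[C:5]1=[CH:3][CH2:1][C@@H:4](CCc2ccccc2)[O:7][CH2:9]1` in the benzyl member and `CCOC[C@@H:4]1[CH2:1][CH:3]=[C:5](Br)[CH2:9][O:7]1` in the ethoxy member. In both drawn products C3-C5 rises to a double bond, and C1-C3, C5-C9 and C4-O7 each drop to a single bond. Where does each step end in energy? The reaction energy in electronic energy between the separate, relaxed molecules of the two sides at ωB97M-V/def2-TZVP//B3LYP-D3(BJ)/def2-SVP in the gas phase for the benzyl member, -29.7 kcal/mol, and that for the ethoxy member, -29.3 kcal/mol, are about the same.

How far does the gap between the two barriers hang on the level of theory? The barrier in electronic energy above the separated molecules at B3LYP-D3(BJ)/def2-SVP in the gas phase for the ethoxy member, 17.9 kcal/mol, is lower than that for the benzyl member, 22.2 kcal/mol.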